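In `COC(=O)[C:2]1=[CH:8][C@H:5]2C[C@](C)(C=O)[C@@H:1]1[O:7][C:6]2=O>>COC(=O)[C:2]1=[CH:1][C@@](C)(C=O)C[CH:5]=[CH:8]1.O=[C:6]=[O:7]`, the methyl ester group sits on C2, the alkene carbon bonded to C1, and the other carbon neighbour of C1 is the ring carbon bearing a methyl group and a formyl group. As drawn, from left to right, this step is a retro-Diels-Alder loss of carbon dioxide from the bicyclic adduct of a 2-pyrone and an alkene. The reactant, `COC(=O)[C:2]1=[CH:8][C@H:5]2C[C@](C)(C=O)[C@@H:1]1[O:7][C:6]2=O`, is bicyclic: a six-membered carbocycle is spanned by a lactone bridge of two atoms. The products are `COC(=O)[C:2]1=[CH:1][C@@](C)(C=O)C[CH:5]=[CH:8]1`, a six-membered carbocycle with two conjugated ring double bonds, and `O=[C:6]=[O:7]`, carbon dioxide. In the reactant, C1 and C5 are the bridgeheads, and each bears one hydrogen. O7 links C1 to the carbonyl carbon C6, and C6 is bonded to C5. The neighbours of C5 in the carbocycle are a ring methylene group and C8, which bears one hydrogen and is doubly bonded to C2. The methylene group links C5 to the carbon bearing the methyl and formyl groups. Two bonds break, C5-C6 and C1-O7, and these are the two links between the bridge and the carbocycle. The atoms C6 and O7, with the carbonyl oxygen on C6, make up the carbon dioxide, in which O7-C6 rises to a double bond. In the carbocycle, C2-C1 rises to a double bond, which places the ester-bearing C2 in a new alkene unit. C5-C8 also rises to a double bond, and C8-C2 drops to a single bond. Both levels are run on one set of geometries, from B3LYP-D3(BJ)/def2-SVP; a reaction energy is the difference between the separate, relaxed molecules of the two sides; the energies are electronic, in the gas phase. This step's reaction energy reads -1.9 kcal/mol at B3LYP-D3(BJ)/def2-SVP and -1.2 kcal/mol at ωB97M-V/def2-TZVP; that is a shift of +0.7 kcal/mol. Among the 384 steps counted for this class, the shift has a median of +1.5 kcal/mol, eight of ten from +0.7 kcal/mol to +2.7 kcal/mol; this step is among those counted and lies at the lower end of that span. For a further step in this class, add 1.5 kcal/mol to the value at B3LYP-D3(BJ)/def2-SVP, and the result estimates its reaction energy at ωB97M-V/def2-TZVP, allowing 1.2 kcal/mol, as far as that span reaches from the median; it is the shift's spread that the margin measures: how near either level comes to the true value is another matter. Applied to this step, the rule turns -1.9 kcal/mol into -0.4 kcal/mol (plus 1.5 kcal/mol), where ωB97M-V/def2-TZVP gives -1.2 kcal/mol, 0.8 kcal/mol away, inside the margin.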